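Question: what can be said about the barrier for loss of dihydrogen from `CN1C[C@H]1CO` before anything is computed for this molecule?

Answer. What can be said about this barrier before a calculation on this molecule exists? The way in is through the drawings. The reactant `OC[C@H]1[N:1]([CH3:3])[CH2:7]1` has a three-membered ring of one nitrogen and two carbons. N1 carries the carbon C3 with its hydrogens, among them H3. The ring carbon C7, also bonded to N1, carries H7. The other ring carbon holds a hydroxymethyl group, which is drawn the same on both sides of the arrow. The products are `OC[C@H]1[N+:1]([CH2-:3])=[CH:7]1` and `[H][H]`. Reading across, C3-H3 breaks, C7-H7 breaks, and H3-H7 forms. In the drawn product N1 bears a positive formal charge, C3 a negative one, and N1-C7 rises to a double bond. The whole change is `OC[C@H]1[N:1]([CH3:3])[CH2:7]1>>OC[C@H]1[N+:1]([CH2-:3])=[CH:7]1.[H][H]`. At the saddle point the reacting atoms H3, C3, N1, C7 and H7 form a ring of five atoms.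

To which group of reactions does this bond change belong, and over which reactions are its statistics counted? The members of the class share this much: H3-H7 forms, C3-H3 and C7-H7 break, and C3-N1 and N1-C7 change their bond order, from one reactant molecule, in the data set of Grambow, Pattanaik and Green, computed anew at B3LYP-D3(BJ)/def2-SVP. Nothing else is shared by rule. The numbers of the class are counted over 35 of the reactions of this class from the data set of Grambow, Pattanaik and Green that we have computed anew, each with a path of our own that joins its two ends.

Energies now enter, and for them the level is ωB97M-V/def2-TZVP//B3LYP-D3(BJ)/def2-SVP in the gas phase and the energies are given in electronic energy, unless something else is named; a barrier is counted from the minimum at the reactant end of the path. How close does such a card come when it is tested on its own members? The test yields a mean absolute error of 5.1 kcal/mol for the card's own estimate of the barrier in electronic energy (the median of the other members), each member left out in turn.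

Where does the anchor lie? The card has a median barrier of the class of 89.1 kcal/mol in electronic energy above the minimum at the reactant end of the path. The spread around it is marked by a 10th-percentile barrier of the class of 78.1 kcal/mol and by a 90th-percentile barrier of the class of 92.9 kcal/mol.

What does the card then say for the molecule at hand, and how did that compare with the calculation? Here the class card's estimate of 89.0 kcal/mol for the barrier in electronic energy above the minimum at the reactant end of the path at ωB97M-V/def2-TZVP//B3LYP-D3(BJ)/def2-SVP in the gas phase, made without this reaction, came out 4.3 kcal/mol too low.

The molecule's own path was then followed. For this reaction the calculation finds a 93.3 kcal/mol barrier in electronic energy above the minimum at the reactant end of the path at ωB97M-V/def2-TZVP//B3LYP-D3(BJ)/def2-SVP in the gas phase. Between the two ends of the path it has a reaction energy of 80.9 kcal/mol in electronic energy between the minima at the two ends of the path at ωB97M-V/def2-TZVP//B3LYP-D3(BJ)/def2-SVP in the gas phase. As for the place of the saddle point on the path, this is a late transition state.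

Can the geometry of the saddle point be estimated in the same way? The card's statistics include a 10th-percentile H3-H7 length of 0.88 Å at the transition states of the class, and for the bond at the ring carbon a median C7-H7 length of 1.72 Å and a 90th-percentile C7-H7 length of 1.84 Å. For the new bond between the two hydrogens, the class card's estimate of 0.90 Å for H3-H7 at the transition state, made without this reaction, came out 0.01 Å too long. For the bond at the exocyclic carbon, the class card's estimate of 1.88 Å for C3-H3 at the transition state, made without this reaction, came out 0.07 Å too short. For the bond at the ring carbon, the class card's estimate of 1.72 Å for C7-H7 at the transition state, made without this reaction, came out 0.02 Å too short. The optimised saddle point of this reaction itself has lengths of 0.89 Å for H3-H7 and 1.95 Å for C3-H3 and 1.74 Å for C7-H7 at the transition state. Which of the two breaking bonds is the more stretched there? In the optimised structure, C7-H7 at the transition state, 1.74 Å, is shorter than C3-H3, 1.95 Å.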